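The question is which bonds change between the labelled atoms in the step `C=C(O[CH:2]=[O:9])[C:6](=C)[NH2:4]>>C=C1O[CH:2]([NH2:4])[O:9][C:6]1=C`, and what barrier the calculation gives for it. The reactant is a diene of four carbons, with two methylene ends and two inner carbons. C6 is one inner carbon: it bears the amino group, whose nitrogen is N4, and one methylene end by a double bond. The other inner carbon, bonded directly to C6, bears the second methylene end and a formate ester group through the ester oxygen. C2 is the formyl carbon of that ester: it bears one hydrogen, the ester oxygen, and O9 by a double bond. Four atoms react in this step: C2, O9, C6 and N4. Its class: steps of two public data sets, computed anew, in which bonds between the same elements form, break and change their order in the same pattern. The amino group sits on C6 and the carbonyl group of the ester sits on C2, and these two carbons are linked in the reactant through the ester oxygen and the inner carbon next to C6. C2-N4 forms and C6-N4 breaks, so N4 passes from C6 to C2. C6-O9 forms and C2-O9 drops to a single bond. At the saddle point, C2, N4, C6 and O9 form a ring of four atoms. The product `C=C1O[CH:2]([NH2:4])[O:9][C:6]1=C` holds a new five-membered ring of three carbons and two oxygens, a dioxolane. In it, C2 bears the amino group, one hydrogen and two ring oxygens, and C6 bears O9 and keeps its methylene end by a double bond. Counted from the minimum at the reactant end of the path: electronic energies, gas phase, geometries from B3LYP-D3(BJ)/def2-SVP throughout. This step's barrier is 72.2 kcal/mol at B3LYP/def2-SVP and 71.7 kcal/mol at B3LYP-D3(BJ)/def2-SVP: it moves by -0.5 kcal/mol. Over 96 steps of the class, computed alike, that change has a median of -0.3 kcal/mol; its middle eight tenths run from -1.0 kcal/mol to +0.2 kcal/mol: this step lies inside that span. A small median move, -0.3 kcal/mol: what counts on a next step of this class computed alike is the allowance, 0.7 kcal/mol around the barrier at B3LYP/def2-SVP with the median added: it held in eight of ten or more of these steps. For this step the sum is 71.9 kcal/mol and the barrier at B3LYP-D3(BJ)/def2-SVP 71.7 kcal/mol: 0.2 kcal/mol apart, within the allowance; with nothing added the two barriers lie 0.5 kcal/mol apart; this step is itself among the 96 steps counted.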